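The problem as it is set: propane `CCC` hands two hydrogen atoms to the ketenimine `C=C=NC`, giving `C=CC` and `C=CNC`, written with labels as `C=[C:6]=[N:3]C.C[CH2:4][CH3:1]>>C[CH:4]=[CH2:1].C=[CH:6][NH:3]C`. How high is the barrier, and how long are the four bonds to the moving hydrogens, H4-C6, H1-N3, C4-H4 and C1-H1, at the transition state? As to convention, energies are given in electronic energy at B3LYP-D3/TZVP in the gas phase, unless something else is named, and a barrier is counted from the separate reactants, each as the data set optimised it on its own. The energies are the RGD1 data set's own, at B3LYP-D3/TZVP; the set assigned the saddle point to this reaction with a trained classifier and reports no path followed from it at a DFT level; bond orders and charges are ours, at B3LYP-D3(BJ)/def2-SVP on the data set's geometries.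

What has to be known to begin with? Which bonds change, and that can be read off the drawn structures. In the reactants H4 sits on C4, the inner carbon of propane, and H1 sits on the neighbouring terminal carbon C1. In the products the former H4 sits on C6 and the former H1 on N3. So C4-H4 breaks and C1-H1 breaks, while H4-C6 forms and H1-N3 forms. C4-C1 rises to a double bond, and N3-C6 drops to a single bond. The atoms C1, C4, H4, C6, N3 and H1 close a ring of six at the saddle point.

What would decide the height of the barrier? The forecaster reasoned that two strong bonds from carbon to hydrogen have to give at once. It reasoned that the alkane offers no lone pair and no polarised bond to help. The forecaster thought the ketenimine a fair taker of hydrogen, since C6 should be electrophilic and N3 basic. Both breaking bonds were expected to be stretched with scant return from the forming ones, so the barrier was expected to stand high. The forecaster judged that the two sides should come out close in energy, so that driving force would not help.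

How do the two sides stand to each other? The calculation gives a reaction energy of -0.2 kcal/mol in electronic energy at B3LYP-D3/TZVP in the gas phase (between the molecules of the two sides, each as the data set optimised it on its own). How high, then, is the climb? The calculation gives a 49.6 kcal/mol barrier in electronic energy at B3LYP-D3/TZVP in the gas phase (above the separate reactants, each as the data set optimised it on its own). For the way back it gives a reverse barrier of 49.8 kcal/mol in electronic energy at B3LYP-D3/TZVP in the gas phase (above the separate products, each as the data set optimised it on its own). On the height: the blind forecast of 52.0 kcal/mol for the barrier in electronic energy at B3LYP-D3/TZVP in the gas phase (above the separate reactants, each as the data set optimised it on its own) came out 2.4 kcal/mol too high.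

What about the two hydrogens: do they share the work evenly? The forecaster pictured H4 leaving C4 like a hydride toward C6, and it pictured H1 leaving C1 like a proton toward N3. It reasoned that the secondary carbon would steady positive character growing on the propane part. C4-H4 was therefore expected to be the more stretched of the two breaking bonds.

The saddle point of the calculation shows lengths of 1.27 Å for H4-C6 and 1.41 Å for H1-N3 and 1.43 Å for C4-H4 and 1.28 Å for C1-H1 at the transition state. On the breaking bond of H4: the forecast of 1.42 Å for C4-H4 came out 0.01 Å too short, which counts as a hit. On the breaking bond of H1: the forecast of 1.32 Å for C1-H1 came out 0.04 Å too long, which counts as a hit.

Lengths of unlike bonds say only so much, so what do the bond orders tell? Here by bond order is meant the Wiberg bond order in the IAO basis, by charge the IAO charge, at B3LYP-D3(BJ)/def2-SVP on the data set's geometries. On how far each breaking bond has come: C4-H4 has made 58% of its change in bond order at the transition state, and C1-H1 has made 42% of its change in bond order. For the forming bonds, H4-C6 has made 57% of its change in bond order, and H1-N3 has made 40% of its change in bond order. One comparison across the two transfers is settled: at the transition state, H4-C6 is further along than C1-H1. How uneven is the whole? The calculation gives a synchronicity of 0.88 at the transition state. Where does the saddle point stand between the two sides? Here the four forming and breaking bonds have made 49% of their change in bond order on average at the transition state, and this is a central transition state.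

Do the charges show a hydride and a proton? The calculation puts 0.11 e on H4 at the transition state and 0.18 e on H1.

Answer: a barrier of 49.6 kcal/mol in electronic energy at B3LYP-D3/TZVP in the gas phase (above the separate reactants, each as the data set optimised it on its own); H4-C6 at 1.27 Å and H1-N3 at 1.41 Å and C4-H4 at 1.43 Å and C1-H1 at 1.28 Å at the transition state.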